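What can be read off the drawings before any energy is asked for? The dipole `[O-:4][N+:9]#[C:2]Cl` carries a chlorine on C2, then N9 with a formal positive charge, then O4 with a formal negative one. In the quinone `O=C1C=CC(=O)[C:8](Cl)=[CH:6]1` the carbons that take part are C6, which bears a hydrogen, and C8, which bears a chlorine; each of them sits next to a carbonyl carbon of the ring. C2-C6 forms and O4-C8 forms, so a new ring is fused onto the dione in `O=C1C=CC(=O)[C@@:8]2(Cl)[O:4][N:9]=[C:2](Cl)[C@@H:6]12`, and C8 ends with four substituents other than hydrogen.

How high would one place the climb from this alone? The forecaster reasoned that two flanking carbonyl groups should make the quinone double bond a very willing partner. It thought that the chlorine on the dipole would leave the pairing imperfectly matched, and that the new quaternary carbon would add some cost. For the reaction energy the forecaster argued that trading two pi bonds for two sigma bonds should release a great deal. It reasoned that lost conjugation with the carbonyl groups and the fused frame would take some of that back.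

A number needs its convention stated. Here energies are given in electronic energy at ωB97M-V/def2-TZVP//B3LYP-D3(BJ)/def2-SVP in the gas phase, unless something else is named, and a barrier is counted from the separated molecules. On those terms the saddle point, whose reacting atoms form a ring of five, stands at a barrier in electronic energy above the separated molecules at ωB97M-V/def2-TZVP//B3LYP-D3(BJ)/def2-SVP in the gas phase that comes to 6.8 kcal/mol. On the climb, the blind forecast of 13.0 kcal/mol for the barrier in electronic energy above the separated molecules at ωB97M-V/def2-TZVP//B3LYP-D3(BJ)/def2-SVP in the gas phase came out 6.2 kcal/mol too high. The other side of the step comes next, with a reaction energy of -51.6 kcal/mol in electronic energy between the separate, relaxed molecules of the two sides at ωB97M-V/def2-TZVP//B3LYP-D3(BJ)/def2-SVP in the gas phase. The blind forecast of -38.0 kcal/mol for the reaction energy in electronic energy between the separate, relaxed molecules of the two sides at ωB97M-V/def2-TZVP//B3LYP-D3(BJ)/def2-SVP in the gas phase came out 13.6 kcal/mol too high.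

From where else can the same saddle point be counted? The two molecules form a complex on their way, and the calculation finds a barrier in electronic energy above the complex of the two partners at ωB97M-V/def2-TZVP//B3LYP-D3(BJ)/def2-SVP in the gas phase that comes to 12.8 kcal/mol. At the geometry's own level, counted from the complex of the two partners the barrier in electronic energy at B3LYP-D3(BJ)/def2-SVP in the gas phase is 8.0 kcal/mol higher than counted from the separated molecules. The depth of the complex is no sharp number here: in a double-zeta basis close partners borrow each other's basis functions, and that lowers both the complex and the transition state by a few kcal/mol against the separated molecules.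

What does the choice of level do with the geometries left untouched? Side by side, keeping the structures of the saddle point and of the minima on both sides as B3LYP-D3(BJ)/def2-SVP gave them, the barrier in electronic energy above the separated molecules in the gas phase is 1.6 kcal/mol at B3LYP-D3(BJ)/def2-SVP, 8.6 kcal/mol at B3LYP/6-31G(d), 0.0 kcal/mol at B3LYP-D3(BJ)/6-31G(d), 4.6 kcal/mol at PBE0-D3(BJ)/def2-TZVP and 6.8 kcal/mol at ωB97M-V/def2-TZVP. Against the geometry's own level the shifts can be named singly: in electronic energy in the gas phase, the change from B3LYP-D3(BJ)/def2-SVP to B3LYP/6-31G(d)//B3LYP-D3(BJ)/def2-SVP raises the barrier, counted from the separated molecules, by 7.0 kcal/mol. With the dispersion term kept, in electronic energy in the gas phase, the change from B3LYP-D3(BJ)/def2-SVP to B3LYP-D3(BJ)/6-31G(d)//B3LYP-D3(BJ)/def2-SVP lowers the barrier, counted from the separated molecules, by 1.6 kcal/mol. For the remaining functional, in electronic energy in the gas phase, the change from B3LYP-D3(BJ)/def2-SVP to PBE0-D3(BJ)/def2-TZVP//B3LYP-D3(BJ)/def2-SVP raises the barrier, counted from the separated molecules, by 2.9 kcal/mol.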